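Start with what sits around the reacting atoms in `[H]/[N:9]=[C:5](/C(=C)C)[CH2:3][C:6](=O)[NH2:4]`. C5 is the imine carbon: it is double-bonded to N9, which bears one hydrogen, and it carries an isopropenyl group. On its other side hangs the methylene C3, and C3 is tied to the carbonyl carbon C6 of a primary amide. N4 is the amide nitrogen, and H4 is one of its hydrogens. The products are the amino diene `C=C(C)[C:5](=[CH2:3])[NH2:9]` and the small fragment `[NH:4]=[C:6]=O`. To get there, the N9-H4 bond forms, the N4-H4 bond breaks and the C3-C6 bond breaks. In the drawings C5-N9 drops to a single bond, C3-C5 rises to a double bond, and C6-N4 rises to a double bond. The six atoms N9, C5, C3, C6, N4 and H4 make up the ring of reacting atoms.

From the structures alone, the forecaster reasoned that all of this would pass through one cyclic arrangement, so that the path should run in a single stage. It thought the hydrogen move should be cheap, since the imine nitrogen should accept a proton readily and the amide hydrogen should be fairly acidic. The forecaster argued that the isopropenyl group should end up conjugated with the new double bond and the nitrogen lone pair, which should pull the barrier down. The fragment that leaves was expected to be a comfortable one. Against that, the forecaster judged that cutting a carbon-carbon single bond should still cost a good deal. For the sequence, N4-H4 was expected to stretch before N9-H4 closes, and both were expected to run ahead of the carbon-carbon cleavage. The saddle point should then be roughly central.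

Now to the computed path, with two conventions stated up front: the level is B3LYP-D3(BJ)/def2-SVP in the gas phase and the energies are given in electronic energy, unless something else is named; a barrier is counted from the minimum at the reactant end of the path. Also, the charges are IAO charges and the bond orders are of Wiberg's kind, in the IAO basis.

Look at where H4 stands between its two nitrogens, and at the link between C3 and C6, near the reactant end: 5% into the stretch of the path in which the bonds change, the electronic energy at B3LYP-D3(BJ)/def2-SVP in the gas phase stands at 10.3 kcal/mol above the minimum at the reactant end of the path; N9-H4 is 1.80 Å long (bond order 0.06), N4-H4 is 1.01 Å long (0.84), C3-C6 is 1.60 Å long (0.88).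

Next comes the top of the hill. The path shows a barrier of 41.6 kcal/mol in electronic energy above the minimum at the reactant end of the path at B3LYP-D3(BJ)/def2-SVP in the gas phase. A single-point check on the same geometry yields a barrier of 47.3 kcal/mol in electronic energy above the minimum at the reactant end of the path at ωB97M-V/def2-TZVP//B3LYP-D3(BJ)/def2-SVP in the gas phase. On the height, the blind forecast of 38.0 kcal/mol for the barrier in electronic energy above the minimum at the reactant end of the path at B3LYP-D3(BJ)/def2-SVP in the gas phase came out 3.6 kcal/mol too low.

Where on the path is that top? The transition state lies at 40% of the stretch of the path in which the bonds change. The blind forecast that the transition state would be central holds: judged by how far the bond changes have come, the transition state is central.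

Do the hydrogen shift and the carbon-carbon cleavage keep pace? In the calculation, along the path C3-C6 lags behind N4-H4, and along the path C3-C6 lags behind N9-H4. The markers for the two bonds to hydrogen are these: N4-H4 reaches half of its change at 33% of the stretch of the path in which the bonds change, and N9-H4 reaches half of its change at 34% of that stretch. For the carbon-carbon link, C3-C6 reaches half of its change at 55% of that stretch. Regarding the two bonds to H4, the blind forecast that N4-H4 would change before N9-H4 along the path stays open: the calculation does not settle it.

As to the number of stages, the forecast that the path would run in one stage holds: the path has a single stage.

What remains is to see the same three contacts at the product end, where the two fragments are still neighbours: 100% into the stretch of the path in which the bonds change, the electronic energy at B3LYP-D3(BJ)/def2-SVP in the gas phase stands at 26.9 kcal/mol above the minimum at the reactant end of the path; N9-H4 is 1.01 Å long (bond order 0.89), N4-H4 is 2.51 Å long (0.01), C3-C6 is 2.29 Å long (0.16).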